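Take nothing on trust, and begin with what the drawing shows at the reactant end of the path, where two separate molecules stand and no bond joins them: `[Cl:5][C:6][Cl:2].CC(C)(c1ccc(C#N)cc1)[C:4]#[CH:9]>>CC(C)(c1ccc(C#N)cc1)[C:4]1=[CH:9][C@:6]1([Cl:5])[Cl:2]`. The step drawn here, read from left to right, is an addition of a singlet carbene to an alkyne (a cyclopropene forms).

Check the atoms one by one. C6 carries Cl5 and Cl2 and no third atom. C4 and C9 share a triple bond. C9 is the terminal carbon and bears a hydrogen. C4 bears a carbon that holds two methyl groups and a benzene ring, and that ring has a cyano group at its para position.

Now compare the two sides. Two bonds form, C6-C9 and C6-C4, and C6 is then joined to both alkyne carbons. The product as drawn holds a three-membered ring. C9-C4, triple on the left, is drawn double on the right. Cl5 and Cl2 are still on C6 in the drawing, and the methyl groups, the benzene ring and the cyano group are drawn alike on both sides.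

A drawing gives no energies and no distances. What remains open is where the transition state lies, how high it stands, and how much of the bond change has happened by then. Two conventions come in here, with the numbers. What follows is electronic energy at B3LYP-D3(BJ)/def2-SVP in the gas phase wherever nothing else is named, with each barrier counted from the complex of the two partners. Further, bond orders are Wiberg bond orders in the IAO basis.

How far does C6 stand from C9 and from C4 at a point on the climb? 26% into the stretch of the path in which the bonds change, the electronic energy at B3LYP-D3(BJ)/def2-SVP in the gas phase stands at 3.3 kcal/mol above the complex of the two partners; C6-C9 is 2.70 Å long (bond order 0.18), C6-C4 is 2.31 Å long (0.18).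

Where does the transition state lie? The transition state comes at 34% of the stretch of the path in which the bonds change.

How high does that saddle point stand? The calculation gives a barrier in electronic energy above the complex of the two partners at B3LYP-D3(BJ)/def2-SVP in the gas phase that comes to 3.6 kcal/mol. Beside it stands a barrier in electronic energy above the complex of the two partners at ωB97M-V/def2-TZVP//B3LYP-D3(BJ)/def2-SVP in the gas phase that comes to 7.2 kcal/mol.

How much of their change in bond order have C6-C9 and C6-C4 made at the saddle point? The two forming bonds have made 25% of their change in bond order at the transition state, on average: by that measure (under 40% early, over 60% late) it is early; where it lies on the way, in per cent of the stretch, is another measure. Along the path the bonds change in one stage.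

What lengths have C6-C9 and C6-C4 reached at the far side of the stretch? 99% into the stretch of the path in which the bonds change, the electronic energy at B3LYP-D3(BJ)/def2-SVP in the gas phase stands at 49.8 kcal/mol below the complex of the two partners; C6-C9 is 1.67 Å long (bond order 0.91), C6-C4 is 1.45 Å long (1.01). At 99% of that stretch the path is not yet at its end: the energy there lies 17.1 kcal/mol above the minimum at the product end of the path. The step comes to a reaction energy of -66.9 kcal/mol in electronic energy between the minima at the two ends of the path at B3LYP-D3(BJ)/def2-SVP in the gas phase.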